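`C1CC1[NH2+:1][BH3-:5].Fc1ccccc1[N:6]=[CH2:3]>>C1CC1[NH:1][BH2:5].Fc1ccccc1[NH:6][CH3:3]`

`C1CC1[NH2+:1][BH3-:5].COC[N:6]=[CH2:3]>>C1CC1[NH:1][BH2:5].COC[NH:6][CH3:3]`

The two reactions drawn here belong to one class: read from left to right, each is a transfer of two hydrogens from an amine borane to an imine.

The two structures differ in the group on N6 and in nothing else: the 2-fluorophenyl member carries there a benzene ring with fluorine on the ring carbon next to the one attached to N6, and the methoxymethyl member carries a methylene carbon joined to the oxygen of a methoxy group. The amine borane is the same in both members. A cyclopropyl ring stands on N1, and N1 is joined to B5, with a formal positive charge on N1 and a formal negative charge on B5. N1 carries two hydrogens, H1 among them, and B5 carries three, H5 among them. In each imine, the methylene carbon C3 is double-bonded to N6. In both reactions, H1-N1 breaks and H1-N6 forms, B5-H5 breaks and H5-C3 forms, and C3-N6 drops to a single bond. The varied group stands directly on N6, an atom that gains a bond to the former H1, and is separated from C3 by N6 alone. One product of both members is the aminoborane, with one hydrogen on N1 and two on B5. The other is a secondary amine in which N6 bears the former H1, the varied group and a methyl group formed from C3 and the former H5.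

Both members' barriers are counted from the separated molecules; the barriers are given in electronic energy, in the gas phase; a gap is called only where it is larger than 1.0 kcal/mol; the geometries come from B3LYP-D3(BJ)/def2-SVP for both levels.

For the 2-fluorophenyl member the barrier at M06-2X/def2-TZVP is 4.5 kcal/mol, for the methoxymethyl member it is 8.7 kcal/mol: the two lie 4.2 kcal/mol apart, and the 2-fluorophenyl member has the lower barrier.

At ωB97M-V/def2-TZVP the calculation gives 5.9 kcal/mol for the 2-fluorophenyl member and 10.2 kcal/mol for the methoxymethyl member; the 2-fluorophenyl member's is the lower by 4.3 kcal/mol.

Between M06-2X/def2-TZVP and ωB97M-V/def2-TZVP the two barriers move by +1.4 kcal/mol (the 2-fluorophenyl member) and +1.5 kcal/mol (the methoxymethyl member): the gap (the methoxymethyl member's barrier less the 2-fluorophenyl member's) goes from +4.2 kcal/mol to +4.3 kcal/mol and so moves by 0.1 kcal/mol.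

With 149 pairs of 124 reactions of this class counted, a barrier's move has a median size of 1.8 kcal/mol, a gap's move one of 0.2 kcal/mol, and eight of ten gaps move by no more than 0.5 kcal/mol; of the 92 pairs whose gap is called at M06-2X/def2-TZVP, the order at ωB97M-V/def2-TZVP is the same in 84, the reverse in none and too close to call in 8; this pair is among those counted.

With a further pair of the class in view, the estimate of the gap at ωB97M-V/def2-TZVP is the gap at M06-2X/def2-TZVP, to within 0.5 kcal/mol in eight cases of ten; a barrier by itself moves by 1.8 kcal/mol in the median, at least twice as far as a gap (0.2 kcal/mol); none of these numbers says how accurate either level is.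

Here the gap moves by 0.1 kcal/mol, which is within the allowance of 0.5 kcal/mol; the order of the two holds, with the 2-fluorophenyl member the lower at M06-2X/def2-TZVP as at ωB97M-V/def2-TZVP.

How often such an estimate holds was counted on some computed cases of the class; for further cases it may hold less often.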